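A: In `C1COC(/[C:3](=[O+:4]/[O-:9])[CH:6]2OCCO2)O1>>C1COC([C:3]([O:4][OH:9])=[C:6]2OCCO2)O1` the bonds at stake are H6-O9, which forms, and H6-C6, which breaks.

B: As drawn, from left to right, this step is a 1,4-shift of a hydrogen from the syn alkyl group of a carbonyl oxide to its end oxygen.

A: Each of the two rings in the reactant is five-membered and holds two oxygens. C6 lies in one ring, between its two oxygens, and the other ring is attached to C3.

B: What else has to change in the drawing?

A: O4 carries the formal positive charge and O9 the formal negative one. C3-O4 drops to a single bond, and C6-C3 rises to a double bond.

B: So H6 has to travel from C6 to O9. How long are its two bonds at the saddle point?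

A: The optimised structure has H6-O9 at 1.30 Å and H6-C6 at 1.38 Å at the transition state. For scale, the path also contains H6-C6 at 1.10 Å at the reactant end of the path and H6-O9 at 0.98 Å at the product end of the path.

B: How far has each bond come, and which has come further?

A: One convention comes in here: charges are IAO charges and bond orders are Wiberg bond orders in the IAO basis, at B3LYP-D3(BJ)/def2-SVP. The saddle point carries H6-O9 with a bond order of 0.42 at the transition state and H6-C6 with a bond order of 0.44. At the transition state, H6-O9 and H6-C6 are about equally far along, and the two forming and breaking bonds have made 51% of their change in bond order on average at the transition state.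

B: And the carbon skeleton with its oxygen?

A: That part of the structure has C6-C3 with a bond order of 1.22 and C3-O4 with a bond order of 1.32.

B: Does H6 gain positive charge in transit?

A: The calculation places 0.16 e on H6 at the reactant end of the path and 0.24 e on H6 at the transition state.

B: And the oxygen receiving it?

A: Its values are -0.42 e on O9 at the reactant end of the path and -0.35 e on O9 at the transition state.

B: Where between reactant and product does this structure lie, and how does the path run?

A: The saddle point is central, and along the path the bonds change in one stage.

B: How high is the climb?

A: Energies need their own convention: read every energy as electronic energy at ωB97M-V/def2-TZVP on geometries from B3LYP-D3(BJ)/def2-SVP in the gas phase unless the sentence names something else, and every barrier as measured from the reactant at its lowest located minimum. The calculation gives a 22.3 kcal/mol barrier at ωB97M-V/def2-TZVP//B3LYP-D3(BJ)/def2-SVP in the gas phase, in electronic energy, above the reactant at its lowest located minimum.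

B: Where does the step end?

A: It ends with a reaction energy of -31.6 kcal/mol at ωB97M-V/def2-TZVP//B3LYP-D3(BJ)/def2-SVP in the gas phase, in electronic energy, between the reactant and the product, each at its lowest located minimum.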